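Reading `O=[C:8]=[CH:4]Br.COCC[CH:1]=[O:2]>>COCC[C@@H:1]1[C@H:4](Br)[C:8](=O)[O:2]1`, the bonds to be made are C4-C1 and C8-O2, and nothing is broken outright: C4-C8 and C1-O2 each drop to a single bond. As drawn, from left to right, this step is a [2+2] cycloaddition of a ketene with a carbonyl compound to a beta-lactone.

The bookkeeping starts with the two partners. The ketene `O=[C:8]=[CH:4]Br` has C8 between two double bonds, one to its own oxygen and one to C4, and C8 carries no further group. C4 carries one hydrogen and one bromine. The aldehyde `COCC[CH:1]=[O:2]` has its reacting pair at the end of a chain: C1 is double-bonded to O2 and carries one hydrogen. Its remaining bond leads into two methylene groups in a row, and the chain ends in a methoxy group. Those methylene groups, the ether oxygen and its methyl group take part in none of the bond changes.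

The new bonds join the partners crosswise. C4 of the ketene bonds to C1 of the aldehyde, and C8 of the ketene bonds to O2. The double bond from C8 to its own oxygen stays in place, so C8 remains a carbonyl carbon.

The product `COCC[C@@H:1]1[C@H:4](Br)[C:8](=O)[O:2]1` holds a new four-membered ring, a lactone, with the carbonyl group as part of the ring. O2 is now the ring oxygen, bonded to both C1 and C8. C1 bears its hydrogen and the methoxy-ended chain, and C4 bears its hydrogen and the bromine. The structure as drawn gives a defined configuration at both C1 and C4, two stereocentres that the flat drawings of the starting materials do not contain.

In this class two molecules meet at the saddle point; level, geometries and harmonic frequencies: B3LYP-D3(BJ)/def2-SVP, gas phase; both barriers count from the separated molecules. The energy that vibrations keep at absolute zero, the zero-point energy, differs between starting point and saddle point: that difference is added. In electronic energy 20.7 kcal/mol, with zero-point energy 22.5 kcal/mol: this reaction's correction comes to +1.8 kcal/mol. Four in five of 380 counted reactions of the class show a correction from +1.2 kcal/mol to +1.9 kcal/mol, median +1.6 kcal/mol. A margin of 0.4 kcal/mol around the electronic barrier plus 1.6 kcal/mol took in at least four in five of these reactions: keep it for a further reaction. For this reaction the sum is 22.3 kcal/mol, the computed barrier 22.5 kcal/mol: a gap of 0.2 kcal/mol, inside the margin.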